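`CC(C)(C)[C:9]1=[CH:4][O:8][C:2]1(C)C`

We begin at the board with O8-C2, the bond that has to break in `CC(C)(C)[C:9]1=[CH:4][O:8][C:2]1(C)C>>CC(C)(C)[C:9]([CH:4]=[O:8])=[C:2](C)C`. Reading across, C4-C9 drops to a single bond, O8-C4 rises to a double bond, and C9-C2 rises to a double bond. The reactant holds a four-membered ring of C2, O8, C4 and C9, with a tert-butyl group on C9 and two methyl groups on C2. In the product the ring is gone, C4 carries O8 as a carbonyl group, and those alkyl groups stay where they were. The step drawn here, read from left to right, is a four-electron ring opening of a 2H-oxete.

Our structures come from one level: the saddle point and the minima on both sides are optimised at B3LYP-D3(BJ)/def2-SVP in the gas phase, and every other level on the board is a single point on those geometries. What does each of those levels do to the barrier, and by how much? How high does the barrier stand at each level? And what reaction energy belongs to each? Unless something else is named, an energy here is an electronic energy at B3LYP-D3(BJ)/def2-SVP in the gas phase and a barrier is counted from the reactant at its lowest located minimum.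

We write the shifts down ahead of the barriers, one level at a time. Opening the column, with B3LYP-D3(BJ)/def2-SVP as the reference, B3LYP/6-31G(d)//B3LYP-D3(BJ)/def2-SVP moves the barrier, counted from the reactant at its lowest located minimum, by no more than 0.4 kcal/mol, in electronic energy in the gas phase: the two values count as about the same. Second, with B3LYP-D3(BJ)/def2-SVP as the reference, B3LYP-D3(BJ)/def2-TZVP//B3LYP-D3(BJ)/def2-SVP gives a barrier, counted from the reactant at its lowest located minimum, that is 2.0 kcal/mol lower, in electronic energy in the gas phase. Third on the board, with B3LYP-D3(BJ)/def2-SVP as the reference, M06-2X/6-311+G(d,p)//B3LYP-D3(BJ)/def2-SVP gives a barrier, counted from the reactant at its lowest located minimum, that is 6.2 kcal/mol higher, in electronic energy in the gas phase. And fourth, with B3LYP-D3(BJ)/def2-SVP as the reference, M06-2X/def2-TZVP//B3LYP-D3(BJ)/def2-SVP gives a barrier, counted from the reactant at its lowest located minimum, that is 6.5 kcal/mol higher, in electronic energy in the gas phase.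

Now the barriers themselves, with the levels in that same order and the level of the geometries at the head. The barrier in electronic energy above the reactant at its lowest located minimum in the gas phase, always with the saddle point and the minima on both sides as optimised at B3LYP-D3(BJ)/def2-SVP, comes to 27.5 kcal/mol at B3LYP-D3(BJ)/def2-SVP, 27.9 kcal/mol at B3LYP/6-31G(d), 28.6 kcal/mol at B3LYP/def2-SVP, 25.5 kcal/mol at B3LYP-D3(BJ)/def2-TZVP, 33.7 kcal/mol at M06-2X/6-311+G(d,p) and 34.0 kcal/mol at M06-2X/def2-TZVP.

We turn to the other end of the path, the product. The calculation arrives at a reaction energy that comes to -13.3 kcal/mol between the reactant and the product, each at its lowest located minimum, in electronic energy at B3LYP-D3(BJ)/def2-SVP in the gas phase. Beside it we write a reaction energy that comes to -12.1 kcal/mol between the reactant and the product, each at its lowest located minimum, in electronic energy at B3LYP/6-31G(d)//B3LYP-D3(BJ)/def2-SVP in the gas phase. Under that comes a reaction energy that comes to -12.0 kcal/mol between the reactant and the product, each at its lowest located minimum, in electronic energy at B3LYP/def2-SVP//B3LYP-D3(BJ)/def2-SVP in the gas phase. The next line on the board carries a reaction energy that comes to -14.0 kcal/mol between the reactant and the product, each at its lowest located minimum, in electronic energy at B3LYP-D3(BJ)/def2-TZVP//B3LYP-D3(BJ)/def2-SVP in the gas phase. Then comes a reaction energy that comes to -9.8 kcal/mol between the reactant and the product, each at its lowest located minimum, in electronic energy at M06-2X/6-311+G(d,p)//B3LYP-D3(BJ)/def2-SVP in the gas phase. The final line carries a reaction energy that comes to -9.3 kcal/mol between the reactant and the product, each at its lowest located minimum, in electronic energy at M06-2X/def2-TZVP//B3LYP-D3(BJ)/def2-SVP in the gas phase.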